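`COC(=O)C[C:9]1=[C:2](C)[CH2:5][S@:3](=O)[O:1][CH2:4]1>>COC(=O)C[C:9]([C:2](C)=[CH2:5])=[CH2:4].O=[S:3]=[O:1]`

`COC(=O)[C:9]1=[C:2](C)[CH2:5][S@:3](=O)[O:1][CH2:4]1>>COC(=O)[C:9]([C:2](C)=[CH2:5])=[CH2:4].O=[S:3]=[O:1]`

Taken from left to right as drawn, each of the two reactions is a retro-hetero-Diels-Alder loss of sulfur dioxide from a sultine to a diene.

The (methoxycarbonyl)methyl member and the methoxycarbonyl member share one kind of ring and one set of bond changes. On the left-hand side of each stands a single molecule, a six-membered ring of C9, C2, C5, S3, O1 and C4, with a double bond between C2 and C9 and a doubly bonded oxygen on S3. On the right-hand side of each stand two molecules: an open-chain diene and sulfur dioxide. Two bonds of the ring are gone there: C5-S3 breaks and C4-O1 breaks. The right-hand side has two new carbon-carbon double bonds: C5-C2 rises to a double bond, and C9-C4 rises to a double bond. C2-C9 drops to a single bond, and O1-S3 rises to a double bond in the sulfur dioxide. C4 and C5 become the methylene ends of the diene. The one group that is changed sits on C9, an atom whose bonds change, on the left-hand side and on the right-hand side alike. In the (methoxycarbonyl)methyl member a methylene carbon links C9 to the ester group; in the methoxycarbonyl member the carbonyl carbon of the ester group is bonded directly to C9.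

Either member's reaction energy is a difference between the separate, relaxed molecules of the two sides: right-hand side less left-hand side; structures are not part of the comparison: reactants and products are those optimised at B3LYP-D3(BJ)/def2-SVP for both levels; two reaction energies within 1.0 kcal/mol of each other are too close to call; otherwise the more negative one is named as the lower; gas phase and electronic energy are common to the four reaction energies.

The (methoxycarbonyl)methyl member's reaction energy at B3LYP-D3(BJ)/def2-SVP amounts to 16.9 kcal/mol, the methoxycarbonyl member's to 16.9 kcal/mol, one and the same value to the tenth: no lower member is named.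

At B3LYP-D3(BJ)/def2-TZVP the (methoxycarbonyl)methyl member shows a reaction energy of 6.2 kcal/mol, the methoxycarbonyl member one of 7.4 kcal/mol; the two differ by 1.2 kcal/mol, with the (methoxycarbonyl)methyl member the lower.

On paper, the methoxycarbonyl member's reaction forwards and the (methoxycarbonyl)methyl member's backwards add up to an exchange, whose energy is the methoxycarbonyl member's reaction energy less the (methoxycarbonyl)methyl member's.

From B3LYP-D3(BJ)/def2-SVP to B3LYP-D3(BJ)/def2-TZVP, -10.7 kcal/mol is the shift of the (methoxycarbonyl)methyl member's reaction energy and -9.5 kcal/mol that of the methoxycarbonyl member's; the difference reads 0.0 kcal/mol at B3LYP-D3(BJ)/def2-SVP and +1.2 kcal/mol at B3LYP-D3(BJ)/def2-TZVP and so changes by 1.2 kcal/mol.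

In this class, where 306 pairs of 266 reactions are counted, this change of level shifts a reaction energy by 10.7 kcal/mol and the difference within a pair by 0.3 kcal/mol, median sizes; in eight pairs out of ten the difference changes by at most 0.9 kcal/mol; a lower member can be named at B3LYP-D3(BJ)/def2-SVP in 159 pairs: at B3LYP-D3(BJ)/def2-TZVP the same member is lower in 130, the other in none, and the call is too close in 29; this pair is one of the pairs counted for the class.

If a further pair from the class is to be judged, take the difference as it stands at B3LYP-D3(BJ)/def2-SVP and use that value at B3LYP-D3(BJ)/def2-TZVP: eight pairs out of ten stay within 0.9 kcal/mol; the lower member stays the lower in 130 of 159 pairs that can be ranked; for a single reaction energy the median shift is 10.7 kcal/mol: at least twice a difference's 0.3 kcal/mol; what is measured is the change of level, not the error of either level.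

The rule, applied to this pair, misses by 1.2 kcal/mol, outside the 0.9 kcal/mol allowed; no ranking can be given at B3LYP-D3(BJ)/def2-SVP; at B3LYP-D3(BJ)/def2-TZVP the (methoxycarbonyl)methyl member is the lower.

How often such an estimate holds was counted on some computed cases of the class; for further cases it may hold less often.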